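`C[Si](C)(C)[C:1]([CH:9]=[CH2:3])=[CH2:2].N#C/[CH:8]=[CH:4]/Cl`

The bonds at stake are C3-C4 and C2-C8, both new, and the reaction as drawn is `C[Si](C)(C)[C:1]([CH:9]=[CH2:3])=[CH2:2].N#C/[CH:8]=[CH:4]/Cl>>C[Si](C)(C)[C:1]1=[CH:9][CH2:3][C@@H:4](Cl)[C@H:8](C#N)[CH2:2]1`. As drawn, from left to right, this step is a Diels-Alder reaction. The chain C2, C1, C9, C3 is drawn with a double bond at each end. C1 carries the trimethylsilyl group, C4 the chlorine and C8 the cyano group. C1-C2 drops to a single bond, and so does C3-C9, while C9-C1 rises to a double bond. C4-C8 drops to a single bond as well. Closing C3-C4 and C2-C8 joins the two molecules, so the product holds a ring of six atoms: C1, C9, C3, C4, C8 and C2. At the transition state the reacting atoms likewise form a ring of six atoms, and this saddle point is the endo one, with the cyano group as the reference.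

How high is that saddle point? What becomes of its height when zero-point energy, enthalpy and free energy are quoted in turn, and what do the low modes and the standard state do to it? Where does the step end in energy?

As a convention for what comes, unless something else is named, barriers are counted from the separated molecules and given in electronic energy, in the gas phase, at ωB97M-V/def2-TZVP//B3LYP-D3(BJ)/def2-SVP. The calculation finds a barrier of 17.2 kcal/mol at ωB97M-V/def2-TZVP//B3LYP-D3(BJ)/def2-SVP in the gas phase, in electronic energy, above the separated molecules. The next term is the zero-point energy, and with it the same saddle point carries a barrier of 18.9 kcal/mol at ωB97M-V/def2-TZVP//B3LYP-D3(BJ)/def2-SVP in the gas phase, in electronic energy with zero-point energy, above the separated molecules. Enthalpy comes next, with a barrier of 18.1 kcal/mol at ωB97M-V/def2-TZVP//B3LYP-D3(BJ)/def2-SVP in the gas phase, in enthalpy, above the separated molecules. The barrier, counted from the separated molecules, moves by 0.9 kcal/mol when enthalpy takes the place of electronic energy at B3LYP-D3(BJ)/def2-SVP in the gas phase: the two values count as about the same.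

The free energy of activation is the free energy of the saddle point minus that of the reactants, both taken in the same standard state. With every mode treated as harmonic, the step has a barrier of 32.4 kcal/mol at ωB97M-V/def2-TZVP//B3LYP-D3(BJ)/def2-SVP in the gas phase, in free energy (harmonic, 1 atm), above the separated molecules. The barrier, counted from the separated molecules, rises by 15.2 kcal/mol when free energy (harmonic, 1 atm) takes the place of electronic energy at B3LYP-D3(BJ)/def2-SVP in the gas phase.

A second treatment handles the low modes after Grimme. There the saddle point stands at a barrier of 33.1 kcal/mol at ωB97M-V/def2-TZVP//B3LYP-D3(BJ)/def2-SVP in the gas phase, in free energy (low modes after Grimme, 1 atm), above the separated molecules.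

The standard state remains as the next choice. In the molar standard state the harmonic treatment comes to a barrier of 30.5 kcal/mol at ωB97M-V/def2-TZVP//B3LYP-D3(BJ)/def2-SVP in the gas phase, in free energy (harmonic, 1 M), above the separated molecules. The treatment after Grimme comes to a barrier of 31.2 kcal/mol at ωB97M-V/def2-TZVP//B3LYP-D3(BJ)/def2-SVP in the gas phase, in free energy (low modes after Grimme, 1 M), above the separated molecules.

The path ends with a reaction energy of -39.9 kcal/mol at B3LYP-D3(BJ)/def2-SVP in the gas phase, in electronic energy, between the minima at the two ends of the path. The step has a reaction energy of -43.7 kcal/mol at ωB97M-V/def2-TZVP//B3LYP-D3(BJ)/def2-SVP in the gas phase, in electronic energy, between the minima at the two ends of the path.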